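A: Start with what is attached to the four-membered ring of `O=[C:9]1[CH:6]=[C:1](Cl)[C@@H:2]1Oc1ccccc1`. C9 is the carbonyl carbon, C6 carries one hydrogen, C1 carries the chlorine, and C2 carries one hydrogen and the phenoxy group through its oxygen.

B: How are those four carbons joined?

A: In the order C9, C6, C1, C2, and back to C9, with the ring double bond between C6 and C1. The phenoxy-bearing carbon therefore has the carbonyl carbon on one side and the chlorine-bearing carbon on the other.

B: Now write down the whole step.

A: The step as drawn is `O=[C:9]1[CH:6]=[C:1](Cl)[C@@H:2]1Oc1ccccc1>>O=[C:9]=[CH:6]/[C:1](Cl)=[CH:2]/Oc1ccccc1`.

B: What remains of the four-membered ring on the right-hand side?

A: Nothing remains of it. The phenyl ring is the only ring left, and the four carbons now form an open chain running from the carbonyl oxygen through C9, C6, C1 and C2 to the phenoxy oxygen.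

B: Which bond has to go?

A: C9-C2 breaks. It is the single bond between the carbonyl carbon and the phenoxy-bearing carbon. No new connection between atoms forms, and the other three ring bonds stay in place with changed orders.

B: Take those three in turn.

A: C6-C1 drops to a single bond. C1-C2 rises to a double bond. C9-C6 rises to a double bond as well, so C9 ends up with two double bonds, one to oxygen and one to C6, which makes a ketene unit.

B: What happens to the substituents and to the stereocentre?

A: The chlorine stays on C1 and the phenoxy group stays on C2, so these two groups stand at opposite ends of the new double bond. C2 is a stereocentre as drawn in the reactant, with four different groups on it. In the product it is a doubly bonded carbon with one hydrogen, and the stereocentre is gone.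

B: What does it take to open this ring?

A: Energies are electronic, at B3LYP-D3(BJ)/def2-SVP; the barrier is counted from the minimum at the reactant end of the path; each number in a solvent rests on single points at the gas-phase geometries and is set against the gas phase; 0.5 kcal/mol or less counts as about the same. The calculation gives this ring opening a barrier of 19.1 kcal/mol in the gas phase.

B: Acetonitrile raises the barrier by 1.2 kcal/mol in the conductor-like model and raises it by 1.5 kcal/mol in SMD.

A: Toluene raises the barrier by 0.7 kcal/mol in the conductor-like model and raises it by 1.1 kcal/mol in SMD.

B: Between the two solvents in the conductor-like model the barrier differs by 0.5 kcal/mol, which counts as about the same.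

A: The charges are IAO charges.

B: The labelled atoms are the four ring carbons as drawn, C9, C6, C1 and C2, and the bonds that change at them are C9-C2, which breaks, C9-C6 and C1-C2, which rise to double bonds, and C6-C1, which drops to a single bond.

A: At the transition state the labelled atoms bear about as much charge, signs aside, as at the reactant end of the path. Of every 100 steps computed alike whose labelled atoms bear about as much charge, signs aside, at the transition state, acetonitrile in the conductor-like model lowers the barrier in 51, leaves it about the same in 33 and raises it in 16: this step is one of the 16 with the higher barrier; in SMD acetonitrile raises this step's barrier.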